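`CO[C:2]([CH:5]=[CH2:6])=[CH2:8].C/[CH:9]=[CH:7]/C=O`

Exam question: what does exchanging the methoxy group on C2 of the diene for a chloro group do to the barrier and to the transition state of its addition to the aldehyde?

The ring of atoms in which the bonds change can be read off the methoxy reaction as drawn, `CO[C:2]([CH:5]=[CH2:6])=[CH2:8].C/[CH:9]=[CH:7]/C=O>>CO[C:2]1=[CH:5][CH2:6][C@@H:9](C)[C@H:7](C=O)[CH2:8]1`: C2, C5, C6, C9, C7 and C8, six atoms. Two new bonds form, C6-C9 and C8-C7. C5-C2 rises to a double bond. C6-C5 drops to a single bond, C2-C8 drops to a single bond, and C9-C7 drops to a single bond.

The chloro member keeps the aldehyde `C/[CH:9]=[CH:7]/C=O` and carries the diene `Cl[C:2]([CH:5]=[CH2:6])=[CH2:8]`. The exchanged group stands on C2, a ring atom that forms neither new bond. C2 is bonded directly to C8, one end of the diene, and reaches C6, the other end, through C5. What happens to the barrier? Does the forming bond next to the group, C8-C7, respond at the transition state, or C6-C9 at the far end? Where does each reaction end?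

For the energies, unless the sentence names something else, read every energy as electronic energy at ωB97M-V/def2-TZVP on geometries from B3LYP-D3(BJ)/def2-SVP in the gas phase and every barrier as measured from the separated molecules. In the calculation, going from the methoxy member to the chloro member lowers the barrier in electronic energy above the separated molecules at ωB97M-V/def2-TZVP//B3LYP-D3(BJ)/def2-SVP in the gas phase by 1.9 kcal/mol, from 21.7 kcal/mol to 19.8 kcal/mol.

For how far each bond has changed, bond orders are Wiberg bond orders in the IAO basis, at B3LYP-D3(BJ)/def2-SVP. C8-C7 is the forming bond beside the exchanged group. Set side by side, the two members are about the same in the C8-C7 distance and the share of its change in bond order that C8-C7 has made, all at the transition state.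

C6-C9 closes the ring at the far end of the diene. How long is it in each member? C6-C9 at the transition state of the methoxy member, 2.02 Å, is shorter than that bond at the transition state of the chloro member, 2.08 Å. How far has it come? C6-C9 has made 50% of its change in bond order at the transition state of the methoxy member, and C6-C9 has made 45% of its change in bond order at the transition state of the chloro member.

Which new bond has come further inside each member? At the transition state of the methoxy member, C6-C9 is further along than C8-C7, and C6-C9 is further along than C8-C7 at the transition state of the chloro member. Where on the path do the two saddle points stand? The transition state is early in both members. And where does the step end? The reaction energy in electronic energy between the separate, relaxed molecules of the two sides at ωB97M-V/def2-TZVP//B3LYP-D3(BJ)/def2-SVP in the gas phase for the methoxy member, -42.4 kcal/mol, is higher than that for the chloro member, -43.7 kcal/mol. As a second reading of the two barriers, the barrier in electronic energy above the separated molecules at B3LYP-D3(BJ)/def2-SVP in the gas phase for the methoxy member, 14.4 kcal/mol, is higher than that for the chloro member, 13.1 kcal/mol.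

How do the barrier and the C6-C9 distance at the transition state go together in this pair?

In this pair the lower barrier in electronic energy above the separated molecules at ωB97M-V/def2-TZVP//B3LYP-D3(BJ)/def2-SVP in the gas phase goes with the longer C6-C9 distance at the transition state.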